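Bonds to make and break in `C[CH:3]([N:9]=[C:8]=O)[NH:5]O>>C/[CH:3]=[N:9]\[C:8](=O)[NH:5]O`: N5-C8 forms, C3-N5 breaks. The bonds that change in this step: a carbon-nitrogen bond forms, a carbon-nitrogen bond breaks, a carbon-nitrogen single bond becomes a double bond and a carbon-nitrogen double bond becomes a single bond; the members of its class, steps that start from one molecule, drawn from a public data set and recomputed here, share this pattern. The sorting looks at the changing bonds and at which of them share an atom, at nothing beyond in the molecule; the members hold up to 10 non-hydrogen atoms. The reactant is one open-chain molecule built around C3, a carbon that carries a methyl group and one hydrogen and holds two nitrogens. One of them, N9, belongs to an isocyanate group: N9 is double-bonded to C8, and C8 is double-bonded to a terminal oxygen. The other, N5, carries one hydrogen and a hydroxyl group, and C3 is its only carbon neighbour. In the reactant, N5 and C8 are linked only through the path by way of C3 and N9. Alongside the two bonds named above, N9-C8 drops to a single bond and C3-N9 rises to a double bond. At the saddle point the reacting atoms C3, N5, C8 and N9 form a ring of four atoms. What is new in the product: C8 is now a carbonyl carbon bearing its oxygen and both nitrogens, N5 bears C8 with its hydrogen and hydroxyl group, C3 bears the methyl group, its hydrogen and a double bond to N9, and N9 is an imine nitrogen with C8 as its other neighbour. Electronic energies in the gas phase, barriers from the minimum at the reactant end of the path; both levels on geometries from B3LYP-D3(BJ)/def2-SVP. At B3LYP/def2-SVP this step's barrier is 42.7 kcal/mol, at B3LYP-D3(BJ)/def2-SVP 42.4 kcal/mol: a move by -0.3 kcal/mol. The 116 steps of its class computed alike show -0.7 kcal/mol in the median for that change, eight of ten between -2.3 kcal/mol and 0.0 kcal/mol: this step lies inside that span. The class moves by -0.7 kcal/mol in the median, by less than its allowance; on a single step the median may help or not; for a next step computed alike expect the barrier at B3LYP-D3(BJ)/def2-SVP within 1.6 kcal/mol of its barrier at B3LYP/def2-SVP plus the class's median: eight of ten or more of the counted steps lay inside. This step's own barriers, 42.7 kcal/mol at B3LYP/def2-SVP and 42.4 kcal/mol at B3LYP-D3(BJ)/def2-SVP, differ by 0.3 kcal/mol; the sum with the median, 42.0 kcal/mol, is 0.4 kcal/mol off, within the allowance; here the barrier at B3LYP/def2-SVP taken as it is lies nearer than the sum. The 116 steps counted include this step.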